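What does the pyridone do to the substrate in this step, and how high is the barrier: `c1(/C=C2\SC(=O)N(C[C@]([NH+:7]3CCCC3)(OCC(F)(F)F)[O-:2])C2=O)ccc(C(O)=O)cc1.[nH:10]1[c:3](cccc1)=[O:9]>>C(CO[C@]([OH:2])(CN1C(S/C(=C\c2ccc(cc2)C(=O)O)C1=O)=O)[N:7]1CCCC1)(F)(F)F.[OH:9][c:3]1[n:10]cccc1`?

On seeing these structures, the forecaster thought of the pyridone as a partner that would give one proton and take another. Let us read the drawing with that thought in mind. In the substrate, O2 bears a negative charge and N7 a positive one, and both sit on the same tetrahedral carbon. H7 is on N7. In the pyridone, H10 is on N10, and O9 is doubly bonded to C3. Two bonds form, O2-H10 and H7-O9, and two break, N7-H7 and N10-H10. As drawn, the step is a proton relay through 2-pyridone that turns a zwitterionic tetrahedral adduct into the neutral one.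

Now follow the forecaster's reasoning, one idea at a time. The forecaster reasoned that nothing in the gas phase would shield the charges on O2 and N7, so neutralising them should release a great deal of energy. The forecaster concluded that the transition state would come early. The forecaster judged that O2 would be much more basic than a deprotonated ring nitrogen. H10 should therefore move toward O2 ahead of H7. A pyridone giving up H10 should become basic enough at O9 to strip H7 from N7 at almost no further cost. The forecaster inferred that the H10 transfer would govern the energy maximum. The main cost was expected to lie in stretching the N10-H10 bond and slightly compressing the ring of atoms around the two protons. H10 should sit between N10 and O2 at the saddle point, and it should stay somewhat closer to N10 because the step was expected to be early.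

Let us turn to the calculation, and to the height of the step. Both geometries and energies rest on the neural network potential OrbMol v2. Gas-phase electronic energy is meant, counted from the starting minimum; in that minimum the molecules form a single complex. For this step the calculation arrives at a barrier of 4.3 kcal/mol. The blind guess of 3.0 kcal/mol for the barrier came out 1.3 kcal/mol too low. The step as a whole comes with a -1.4 kcal/mol reaction energy, from one end of the path to the other, with the products still together as one complex. At this level, and from complex to complex, the step releases less energy than the forecaster expected. One arrangement and conformer of the partners was followed, and a lower one is not ruled out.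

Next, look inside the transition state, one bond at a time. GFN2-xTB yielded the Wiberg bond orders. Around H10, the structure has N10-H10 with a bond order of 0.35 in the transition state and O2-H10 with a bond order of 0.52. Around H7, it has N7-H7 with a bond order of 0.70 and H7-O9 with a bond order of 0.19. Within the pyridone, the same structure has O9-C3 with a bond order of 1.39.

Lengths give the second view of these atoms. For the proton on N7, the reactant has an N7-H7 separation of 1.04 Å at the reactant end, and the saddle point has N7-H7 at 1.10 Å at the saddle. Its new partner appears in the product with H7-O9 of length 1.00 Å at the product end of the path, and the saddle point has H7-O9 of length 1.50 Å in the transition state.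

That leaves H10, and we can take its oxygen side now. The product has O2-H10 measuring 0.99 Å at the product end, and the saddle point has O2-H10 at 1.14 Å in the transition structure. The forecast of 1.29 Å for O2-H10 lay 0.15 Å too long. On its nitrogen side, the reactant has N10-H10 of length 1.05 Å in the path's first minimum, and the saddle point has an N10-H10 distance of 1.36 Å in the transition state. The guess of 1.22 Å for N10-H10 came out 0.14 Å too short. The potential was trained to match ωB97M-V in def2-TZVPD. The energy of the saddle point was lowered by three tenths of a kcal/mol, to agree with DFT on similar steps. The electronic energies hold no zero-point energy, while a hydrogen moves in this step.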